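Read as drawn, the ylide `C=C/[CH:9]=[N+:1](\C)[CH2-:8]` carries a vinyl group on C9, a methyl group on N1, and nothing but hydrogen on the methylene end C8. Its partner, the alkyne `C[C:6]#[CH:2]`, bears a methyl group on C6 and a single hydrogen on C2. In the product `C=C[C@H:9]1[N:1](C)[CH2:8][C:6](C)=[CH:2]1` the bonds C9-C2 and C8-C6 are new bonds, and a ring of five atoms has closed. The vinyl group now stands on a tetrahedral ring carbon, next to the nitrogen.

The forecaster reasoned that an ylide with no group to take up the negative charge at its methylene end would add readily even to a plain alkyne. It thought that the vinyl group would steady the ylide somewhat, and that this conjugation would cost something in the climb. The forecaster judged that the methyl group of the alkyne would matter little, so the barrier was expected to be low. For the reaction energy, the forecaster argued that trading one pi bond of the alkyne and the weak bonding of the ylide for two carbon-carbon sigma bonds should release much energy, and that the lost vinyl conjugation would take a small part of it back.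

A convention comes before any value: energies are given in electronic energy at ωB97M-V/def2-TZVP//B3LYP-D3(BJ)/def2-SVP in the gas phase, unless something else is named, and a barrier is counted from the separated molecules. For this saddle point the calculation gives a barrier of 2.2 kcal/mol in electronic energy above the separated molecules at ωB97M-V/def2-TZVP//B3LYP-D3(BJ)/def2-SVP in the gas phase. Concerning the height of the climb, the blind forecast of 10.0 kcal/mol for the barrier in electronic energy above the separated molecules at ωB97M-V/def2-TZVP//B3LYP-D3(BJ)/def2-SVP in the gas phase came out 7.8 kcal/mol too high. The two sides of the step are separated by a reaction energy in electronic energy between the separate, relaxed molecules of the two sides at ωB97M-V/def2-TZVP//B3LYP-D3(BJ)/def2-SVP in the gas phase that comes to -82.3 kcal/mol. The blind forecast of -58.0 kcal/mol for the reaction energy in electronic energy between the separate, relaxed molecules of the two sides at ωB97M-V/def2-TZVP//B3LYP-D3(BJ)/def2-SVP in the gas phase came out 24.3 kcal/mol too high.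

The same saddle point can be quoted in other kinds of energy. With the vibrational ground state included one finds a barrier of 3.7 kcal/mol in electronic energy with zero-point energy above the separated molecules at ωB97M-V/def2-TZVP//B3LYP-D3(BJ)/def2-SVP in the gas phase. The thermal terms lead to a barrier of 3.1 kcal/mol in enthalpy above the separated molecules at ωB97M-V/def2-TZVP//B3LYP-D3(BJ)/def2-SVP in the gas phase. The next kind is a barrier of 14.9 kcal/mol in free energy (harmonic, 1 atm) above the separated molecules at ωB97M-V/def2-TZVP//B3LYP-D3(BJ)/def2-SVP in the gas phase. With the soft vibrations treated differently, the result is a barrier of 15.2 kcal/mol in free energy (low modes after Grimme, 1 atm) above the separated molecules at ωB97M-V/def2-TZVP//B3LYP-D3(BJ)/def2-SVP in the gas phase. The standard state of a free energy for dissolved species is a fixed concentration of one mole per litre for every species, in place of a fixed gas pressure. Referred to that state, the harmonic value becomes a barrier of 13.0 kcal/mol in free energy (harmonic, 1 M) above the separated molecules at ωB97M-V/def2-TZVP//B3LYP-D3(BJ)/def2-SVP in the gas phase.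

The level of theory is the second variable, and on the geometries optimised at B3LYP-D3(BJ)/def2-SVP, the saddle point's and those of the minima on both sides, the barrier in electronic energy above the separated molecules in the gas phase comes to 0.5 kcal/mol at B3LYP-D3(BJ)/def2-SVP, 2.8 kcal/mol at ωB97X-D/6-311+G(d,p), 1.7 kcal/mol at ωB97X-D/def2-SVP and 2.2 kcal/mol at ωB97M-V/def2-TZVP. Against the level of the geometries, going from B3LYP-D3(BJ)/def2-SVP to ωB97X-D/def2-SVP//B3LYP-D3(BJ)/def2-SVP, in electronic energy in the gas phase, raises the barrier, counted from the separated molecules, by 1.2 kcal/mol. With the other basis set, going from B3LYP-D3(BJ)/def2-SVP to ωB97X-D/6-311+G(d,p)//B3LYP-D3(BJ)/def2-SVP, in electronic energy in the gas phase, raises the barrier, counted from the separated molecules, by 2.3 kcal/mol.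

The medium comes last. For the one solvent, going from the gas phase to a conductor-like polarizable continuum model of toluene at B3LYP-D3(BJ)/def2-SVP, in electronic energy, raises the barrier, counted from the separated molecules, by 1.6 kcal/mol, and going from the gas phase to the SMD (solvation model based on density) continuum model of toluene at B3LYP-D3(BJ)/def2-SVP, in electronic energy, raises the barrier, counted from the separated molecules, by 1.4 kcal/mol. For the other, going from the gas phase to a conductor-like polarizable continuum model of acetonitrile at B3LYP-D3(BJ)/def2-SVP, in electronic energy, raises the barrier, counted from the separated molecules, by 2.9 kcal/mol, and going from the gas phase to the SMD (solvation model based on density) continuum model of acetonitrile at B3LYP-D3(BJ)/def2-SVP, in electronic energy, raises the barrier, counted from the separated molecules, by 2.6 kcal/mol.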